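The groups on and next to the reacting atoms can be read from the drawn reaction: `N#C[c:4]1[cH:9][cH:7]o[cH:8]1.C[C:2](c1ncco1)=[S:5]>>C[C@:2]1(c2ncco2)[C@H:7]2O[C@H:8]([C:4](C#N)=[CH:9]2)[S:5]1`. The step drawn here, read from left to right, is a hetero-Diels-Alder reaction of a diene with a thiocarbonyl compound.

What is each molecule on the left? `N#C[c:4]1[cH:9][cH:7]o[cH:8]1` is a furan with a cyano group on C4. Its ring runs from C4 through C9, C7 and the ring oxygen to C8 and back to C4. C7 and C8 are the two carbons bonded to the ring oxygen, and each carries a hydrogen. C8 stands next to the cyano-bearing C4, while C7 stands next to C9, a carbon with a hydrogen of its own. `C[C:2](=[S:5])c1ncco1` is the thiocarbonyl compound: C2 is double-bonded to S5 and carries a methyl group and an oxazole ring, attached through the ring carbon between the oxazole's oxygen and nitrogen.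

What is the molecule on the right? `C[C@@:2]1(c2ncco2)[S:5][C@@H:8]2O[C@H:7]1[CH:9]=[C:4]2C#N` is one bicyclic molecule. Its six-membered ring runs through C2, C7, C9, C4, C8 and S5, and the former furan oxygen bridges C7 and C8.

Which bonds are new, and which are gone? C7-C2 forms between the furan and the thiocarbonyl carbon. C8-S5 forms between the furan and the sulfur. The drawing shows no bond gone. C2-S5 drops to a single bond. C7-C9 drops to a single bond. C4-C8 drops to a single bond. C9-C4 rises to a double bond, and the cyano group stands on its C4 end.

What sits at the reacting atoms in the product? C2 carries four different groups: the methyl group, the oxazole ring, S5 and C7. C7 carries a hydrogen, the ring oxygen, C9 and C2. C8 carries a hydrogen, the ring oxygen, C4 and S5.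

A reaction energy is the difference between the separate, relaxed molecules of the two sides; the geometries come from B3LYP-D3(BJ)/def2-SVP and stay the same at both levels; electronic energies in the gas phase are used throughout. From B3LYP-D3(BJ)/def2-SVP to B3LYP-D3(BJ)/def2-TZVP this step's reaction energy goes from -4.6 kcal/mol to -1.1 kcal/mol: a shift of +3.5 kcal/mol. In this class, with 160 steps counted, the median shift is +5.4 kcal/mol and eight of ten fall between +4.4 kcal/mol and +6.3 kcal/mol; not among those counted, this step lies under that span. For a further step in this class, its reaction energy at B3LYP-D3(BJ)/def2-SVP plus 5.4 kcal/mol stands for the one at B3LYP-D3(BJ)/def2-TZVP, give or take 1.0 kcal/mol (how far that span reaches from its median); such a margin covers the move from one level to the other and says nothing of the error left at the second. Worked on this step, -4.6 kcal/mol plus 5.4 kcal/mol makes 0.8 kcal/mol; the calculation at B3LYP-D3(BJ)/def2-TZVP has -1.1 kcal/mol, a gap of 1.9 kcal/mol, outside the margin; the rule aside, 3.5 kcal/mol separates the value at B3LYP-D3(BJ)/def2-SVP from the value at B3LYP-D3(BJ)/def2-TZVP. On the same geometries the more reliable ωB97M-V/def2-TZVP gives this step a reaction energy of -10.2 kcal/mol.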